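Bonds to make and break, read off `O=c1o[cH:7][cH:3][cH:5][cH:1]1.CC(=O)[C:8](C)=[CH2:4]>>CC(=O)[C@:8]1(C)[C@H:7]2OC(=O)[C@H:1]([CH:5]=[CH:3]2)[CH2:4]1`: C1-C4 and C7-C8 form, and no bond breaks outright. The step drawn here, read from left to right, is a Diels-Alder reaction of a 2-pyrone with an alkene.

`O=c1[cH:1][cH:5][cH:3][cH:7]o1` is the pyrone: a six-membered ring running from the carbonyl carbon through the ring oxygen to C7, then C3, C5 and C1, with C1 closing back onto the carbonyl carbon. The diene ends are C7, which carries the ring oxygen, and C1, which carries the carbonyl carbon; each has one hydrogen. `[CH2:4]=[C:8](C)C(C)=O` is the alkene: C4 is a methylene end, and C8 carries a methyl group and an acetyl group. In the pyrone as drawn, C3-C7 and C1-C5 are the double bonds: each drops to a single bond, and C5-C3 rises to a double bond. C4-C8 drops to a single bond. The product `CC(=O)[C@@:8]1(C)[CH2:4][C@H:1]2[CH:5]=[CH:3][C@@H:7]1OC2=O` has a new six-membered carbon ring, C1, C4, C8, C7, C3, C5, bridged between C1 and C7 by the ring oxygen and the carbonyl carbon. C4 is now a methylene linking C1 and C8, and C8 bears four carbons: C4, C7, the methyl carbon and the acetyl carbon.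

Barriers from the separated molecules, in electronic energy, in the gas phase, on geometries optimised at B3LYP-D3(BJ)/def2-SVP. +4.9 kcal/mol: by so much this step's barrier moves from B3LYP-D3(BJ)/def2-SVP, 13.3 kcal/mol, to ωB97M-V/def2-TZVP, 18.2 kcal/mol. The class's own record, 180 steps computed alike: a median move of +4.7 kcal/mol, eight of ten from +3.9 kcal/mol to +6.2 kcal/mol: this step lies inside that span. For a next step computed alike expect the barrier at ωB97M-V/def2-TZVP within 1.5 kcal/mol of its barrier at B3LYP-D3(BJ)/def2-SVP plus the class's median: the sum lay that near in eight of ten or more of the steps counted. Taken as it is, this step's barrier at B3LYP-D3(BJ)/def2-SVP misses the one at ωB97M-V/def2-TZVP by 4.9 kcal/mol; once the median is added the distance is 0.2 kcal/mol (the sum: 18.0 kcal/mol): within the allowance. This step does not belong to the 180 steps counted.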